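Structures first, `N#C[c:7]1[cH:9][cH:5]o[cH:1]1.COC(=O)[C:2](CO)=[CH2:8]>>COC(=O)[C@@:2]1(CO)[C@@H:1]2O[C@@H:5]([CH:9]=[C:7]2C#N)[CH2:8]1`: the cyano group sits on C7, directly beside the reacting carbon C1, and C5 carries only hydrogen, with the ring oxygen and C9 as neighbours. On the other partner, C2 bears both the ester group and the hydroxymethyl group, and C8 is a bare methylene end. The step drawn here, read from left to right, is a Diels-Alder reaction. C5-C8 forms and C1-C2 forms in the same step. C9-C7 rises to a double bond, C5-C9 drops to a single bond, C7-C1 drops to a single bond and C8-C2 drops to a single bond.

From the structures the forecaster reasoned that the ester group on C2 should make the alkene a good partner for the electron-rich furan ring. The cyano group on C7 should weaken that ring as a diene and raise the barrier somewhat. The forecaster expected the two groups on C2 to hinder the approach there. For the overall energy, the forecaster reasoned that swapping pi bonds for new carbon-carbon single bonds should be strongly favourable. The furan ring should give up its own stabilisation and the bicyclic product should carry a cost of its own, so the forecaster expected the step to run clearly downhill, though not steeply.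

Now the climb: what follows is electronic energy at ωB97M-V/def2-TZVP on geometries from B3LYP-D3(BJ)/def2-SVP in the gas phase, with each barrier counted from the separated molecules, wherever nothing else is named. The endo transition state, with its ring of six reacting atoms and with the ester carbonyl s-cis to the reacting C8-C2 double bond, has a barrier of 17.5 kcal/mol above the separated molecules, in electronic energy at ωB97M-V/def2-TZVP//B3LYP-D3(BJ)/def2-SVP in the gas phase. On that height, the blind forecast of 24.0 kcal/mol for the barrier in electronic energy above the separated molecules at ωB97M-V/def2-TZVP//B3LYP-D3(BJ)/def2-SVP in the gas phase came out 6.5 kcal/mol too high.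

Next the kinds of energy. With the vibrations' ground level included, the calculation has a barrier of 18.8 kcal/mol above the separated molecules, in electronic energy with zero-point energy at ωB97M-V/def2-TZVP//B3LYP-D3(BJ)/def2-SVP in the gas phase. Enthalpy comes next, with a barrier of 18.1 kcal/mol above the separated molecules, in enthalpy at ωB97M-V/def2-TZVP//B3LYP-D3(BJ)/def2-SVP in the gas phase. The free energy step brings a barrier of 33.0 kcal/mol above the separated molecules, in free energy (harmonic, 1 atm) at ωB97M-V/def2-TZVP//B3LYP-D3(BJ)/def2-SVP in the gas phase. Changing the standard state gives a barrier of 31.1 kcal/mol above the separated molecules, in free energy (harmonic, 1 M) at ωB97M-V/def2-TZVP//B3LYP-D3(BJ)/def2-SVP in the gas phase.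

Grimme's treatment of low modes gives each vibration an entropy between that of a harmonic oscillator and that of a free rotor, closer to the rotor the softer the vibration, while zero-point energy and enthalpy stay harmonic. With that treatment the saddle point stands at a barrier of 33.3 kcal/mol above the separated molecules, in free energy (low modes after Grimme, 1 atm) at ωB97M-V/def2-TZVP//B3LYP-D3(BJ)/def2-SVP in the gas phase. The other standard state then gives a barrier of 31.4 kcal/mol above the separated molecules, in free energy (low modes after Grimme, 1 M) at ωB97M-V/def2-TZVP//B3LYP-D3(BJ)/def2-SVP in the gas phase.

Same geometries, other levels: the barrier in electronic energy above the separated molecules in the gas phase, always with the saddle point and the minima on both sides as optimised at B3LYP-D3(BJ)/def2-SVP, comes to 11.3 kcal/mol at B3LYP-D3(BJ)/def2-SVP, 17.8 kcal/mol at B3LYP-D3(BJ)/def2-TZVP, 17.3 kcal/mol at ωB97X-D/6-311+G(d,p), 14.1 kcal/mol at ωB97X-D/def2-SVP and 17.5 kcal/mol at ωB97M-V/def2-TZVP. Shift by shift, set against B3LYP-D3(BJ)/def2-SVP, B3LYP-D3(BJ)/def2-TZVP//B3LYP-D3(BJ)/def2-SVP raises the barrier, counted from the separated molecules, by 6.5 kcal/mol; both barriers are in electronic energy in the gas phase. One more functional appears with two basis sets. Set against B3LYP-D3(BJ)/def2-SVP, ωB97X-D/6-311+G(d,p)//B3LYP-D3(BJ)/def2-SVP raises the barrier, counted from the separated molecules, by 6.0 kcal/mol; both barriers are in electronic energy in the gas phase. Set against B3LYP-D3(BJ)/def2-SVP, ωB97X-D/def2-SVP//B3LYP-D3(BJ)/def2-SVP raises the barrier, counted from the separated molecules, by 2.8 kcal/mol; both barriers are in electronic energy in the gas phase.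

Last, where the step leads. The step delivers a reaction energy that comes to -15.7 kcal/mol between the separate, relaxed molecules of the two sides, in electronic energy at ωB97M-V/def2-TZVP//B3LYP-D3(BJ)/def2-SVP in the gas phase. The blind forecast of -14.0 kcal/mol for the reaction energy in electronic energy between the separate, relaxed molecules of the two sides at ωB97M-V/def2-TZVP//B3LYP-D3(BJ)/def2-SVP in the gas phase came out 1.7 kcal/mol too high, which counts as a hit. The path has a reaction energy that comes to -7.3 kcal/mol between the minima at the two ends of the path, in electronic energy at ωB97M-V/def2-TZVP//B3LYP-D3(BJ)/def2-SVP in the gas phase. The step also shows a reaction energy that comes to -1.8 kcal/mol between the minima at the two ends of the path, in electronic energy at B3LYP-D3(BJ)/def2-SVP in the gas phase.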